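What can you say about this barrier before anything is computed for this molecule? Start with the drawings. The reactant is `C[C:8](C)([OH:9])[CH2:4][N:7](N)N` and the product is `C[C:8](C)([N:7](N)N)[CH2:4][OH:9]`. In the reactant, C8 carries two methyl groups and the oxygen O9, and its neighbour C4 is a methylene carbon bonded to N7, which itself carries two amino groups. In the product the two heteroatoms have changed places: N7 now stands on C8, and O9 stands on C4. Which bonds does that take? C8-N7 forms and C4-O9 forms, while C8-O9 breaks and C4-N7 breaks. The C8-C4 bond stays as drawn. How do the reacting atoms lie at the saddle point? They make up a ring of four atoms, C8, O9, C4 and N7.

You now have a list of bond changes, and that list is what lets you look for relatives.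

The members of the class share this much: C8-N7 and C4-O9 form, and C8-O9 and C4-N7 break, from one reactant molecule, in the RGD1 data set, computed anew at B3LYP-D3(BJ)/def2-SVP. Nothing else is shared by rule. The numbers of the class are counted over the 52 reactions of this class from the RGD1 data set that we have computed anew, each with a path of our own that joins its two ends.

Before you hear an energy, you need the convention: unless something else is named, an energy here is an electronic energy at ωB97M-V/def2-TZVP on geometries from B3LYP-D3(BJ)/def2-SVP in the gas phase, and a barrier is counted from the minimum at the reactant end of the path. What does the collection of relatives offer as an anchor? It has a median barrier of the class of 80.5 kcal/mol in electronic energy above the minimum at the reactant end of the path. Toward its upper end stands a 90th-percentile barrier of the class of 88.6 kcal/mol. Keep in mind what these are: a median and a percentile, counted over many reactions, and not this reaction's barrier.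

How do you turn that into a number for our molecule, and how good was it? Here the class card's estimate of 80.3 kcal/mol for the barrier in electronic energy above the minimum at the reactant end of the path at ωB97M-V/def2-TZVP//B3LYP-D3(BJ)/def2-SVP in the gas phase, made without this reaction, came out 8.2 kcal/mol too low. How well does this way of estimating do over the whole count? The tally gives a mean absolute error of 4.8 kcal/mol for the card's own estimate of the barrier in electronic energy (the median of the other members), each member left out in turn.

Now to the molecule's own energies. For the exchange of O9 and N7 the calculation finds an 88.5 kcal/mol barrier in electronic energy above the minimum at the reactant end of the path at ωB97M-V/def2-TZVP//B3LYP-D3(BJ)/def2-SVP in the gas phase. Between reactant and product there is a reaction energy of 3.8 kcal/mol in electronic energy between the minima at the two ends of the path at ωB97M-V/def2-TZVP//B3LYP-D3(BJ)/def2-SVP in the gas phase.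

The same game can be played with the geometry of the four-atom ring. Take the two forming bonds. For the nitrogen's new bond, the class card's estimate of 1.69 Å for C8-N7 at the transition state, made without this reaction, came out 0.16 Å too short, and the optimised saddle point has C8-N7 at 1.85 Å at the transition state. For the oxygen's new bond, the class card's estimate of 2.27 Å for C4-O9 at the transition state, made without this reaction, came out 0.19 Å too long, against C4-O9 at 2.08 Å at the transition state. Then the two breaking bonds. For the oxygen's old bond, the class card's estimate of 2.32 Å for C8-O9 at the transition state, made without this reaction, came out 0.11 Å too long, where the computed structure shows C8-O9 at 2.21 Å at the transition state. For the nitrogen's old bond, the class card's estimate of 1.68 Å for C4-N7 at the transition state, made without this reaction, came out 0.06 Å too short, and the saddle point holds C4-N7 at 1.74 Å at the transition state.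

The oxygen is in flight between two carbons, and you can ask to which of them it stands nearer: C4-O9 at the transition state, 2.08 Å, is shorter than C8-O9, 2.21 Å.

Lengths are one measure of progress; bond orders are another, and by bond order is meant the Wiberg bond order in the IAO basis, at B3LYP-D3(BJ)/def2-SVP. Which of the four changes has come furthest? On C8, at the transition state, C8-O9 is further along than C8-N7. Across the ring, at the transition state, C4-N7 is less advanced than C8-O9. On C4, at the transition state, C4-N7 is further along than C4-O9. And where on the path does the saddle point stand? By the calculation, this is a central transition state.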